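Two bonds are my starting point in `C[N+:8](C)([O-:1])[CH2:5]/[CH:6]=[CH:7]/c1ccccc1Cl>>C[N:8](C)[O:1][C@H:7](c1ccccc1Cl)[CH:6]=[CH2:5]`: C7-O1 is the one to make, and C5-N8 is the one to break.

I read the left side. N8 carries two methyl groups, O1 and C5, with a formal positive charge on N8 and a formal negative charge on O1. C5 is a methylene group joined to C6. C6 and C7 share the double bond. C7 holds the benzene ring, and the chlorine stands on the ring atom next to the point of attachment.

Now I read the right side. O1 is bonded to C7 and is still attached to N8. Both formal charges are gone. C6-C5 rises to a double bond. C7-C6 drops to a single bond. C5 ends as a methylene end. C7 now carries hydrogen, the chlorophenyl ring, O1 and C6.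

As drawn, from left to right, this step is a [2,3]-Meisenheimer rearrangement of an allylic amine oxide.

I fix the structures next. The saddle point and the minima on both sides were optimised at B3LYP-D3(BJ)/def2-SVP in gas phase. Every other level I use is a single point on those same structures. Two questions stay open. How high is the saddle point above the reactant? How far apart do the levels put it?

For the numbers, energies are given in electronic energy at B3LYP-D3(BJ)/def2-SVP in the gas phase, unless something else is named, and a barrier is counted from the reactant at its lowest located minimum.

I take the shifts one at a time and start with the first single point. That level lacks one term of the geometry's own level. At B3LYP-D3(BJ)/def2-SVP, in electronic energy, the D3(BJ) dispersion term moves the barrier, counted from the reactant at its lowest located minimum, by 0.9 kcal/mol, which counts as about the same. I move on to the second single point. In electronic energy in the gas phase, the change from B3LYP-D3(BJ)/def2-SVP to M06-2X/6-31G(d)//B3LYP-D3(BJ)/def2-SVP raises the barrier, counted from the reactant at its lowest located minimum, by 11.5 kcal/mol. I take the third. In electronic energy in the gas phase, the change from B3LYP-D3(BJ)/def2-SVP to ωB97M-V/def2-TZVP//B3LYP-D3(BJ)/def2-SVP raises the barrier, counted from the reactant at its lowest located minimum, by 11.9 kcal/mol. I finish the shifts with the fourth. In electronic energy in the gas phase, the change from B3LYP-D3(BJ)/def2-SVP to ωB97X-D/6-311+G(d,p)//B3LYP-D3(BJ)/def2-SVP raises the barrier, counted from the reactant at its lowest located minimum, by 11.2 kcal/mol.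

Now I want the barriers themselves, in that same order. Keeping the structures of the saddle point and of the minima on both sides as B3LYP-D3(BJ)/def2-SVP gave them, the barrier in electronic energy above the reactant at its lowest located minimum in the gas phase is 8.6 kcal/mol at B3LYP-D3(BJ)/def2-SVP, 9.6 kcal/mol at B3LYP/def2-SVP, 20.2 kcal/mol at M06-2X/6-31G(d), 20.5 kcal/mol at ωB97M-V/def2-TZVP and 19.9 kcal/mol at ωB97X-D/6-311+G(d,p).

One end of the step is still open: the product against the reactant, each relaxed on its own. I begin with the optimised structures themselves, where the calculation puts a reaction energy in electronic energy between the separate, relaxed molecules of the two sides at B3LYP-D3(BJ)/def2-SVP in the gas phase that comes to -13.8 kcal/mol. The first single point brings a reaction energy in electronic energy between the separate, relaxed molecules of the two sides at B3LYP/def2-SVP//B3LYP-D3(BJ)/def2-SVP in the gas phase that comes to -14.6 kcal/mol. The second brings a reaction energy in electronic energy between the separate, relaxed molecules of the two sides at M06-2X/6-31G(d)//B3LYP-D3(BJ)/def2-SVP in the gas phase that comes to -13.6 kcal/mol. I note for the third a reaction energy in electronic energy between the separate, relaxed molecules of the two sides at ωB97M-V/def2-TZVP//B3LYP-D3(BJ)/def2-SVP in the gas phase that comes to -11.2 kcal/mol. I close with the fourth, which brings a reaction energy in electronic energy between the separate, relaxed molecules of the two sides at ωB97X-D/6-311+G(d,p)//B3LYP-D3(BJ)/def2-SVP in the gas phase that comes to -8.9 kcal/mol.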